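How does the alkyne on the furan ring join the chain of three nitrogens, and which way round can it go?

Let us begin with what the two paths have in common. The partners are always `C/N=[N+](\C)[N-]C(=O)OC` and `C#Cc1ccoc1`. With labels the chain reads `COC(=O)[N-:4]/[N+:1](C)=[N:7]/C`. N4 carries the methoxycarbonyl group and a formal negative charge. N1, in the middle, carries a methyl group and a formal positive charge. N7, at the other end, carries the second methyl group and a double bond to N1. With labels the alkyne reads `c1cc([C:9]#[CH:5])co1`: C9 stands on the furan ring, and C5 is the terminal carbon with its one hydrogen. On either path, each of the end nitrogens takes one alkyne carbon, and two bonds form in the same step. The product holds a five-membered ring made of N4, N1, N7, C5 and C9. In that ring N7-N1 drops to a single bond, and C5-C9 is drawn as a double bond.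

The paths part over which carbon goes to which nitrogen. On path 1, N7-C5 and N4-C9 form: `COC(=O)[N-:4]/[N+:1](C)=[N:7]/C.c1cc([C:9]#[CH:5])co1>>COC(=O)[N:4]1[N:1](C)[N:7](C)[CH:5]=[C:9]1c1ccoc1`. The carbon bearing the furan ring ends beside N4, in `COC(=O)[N:4]1[C:9](c2ccoc2)=[CH:5][N:7](C)[N:1]1C`. On path 2, N7-C9 and N4-C5 form: `COC(=O)[N-:4]/[N+:1](C)=[N:7]/C.c1cc([C:9]#[CH:5])co1>>COC(=O)[N:4]1[N:1](C)[N:7](C)[C:9](c2ccoc2)=[CH:5]1`. Here the carbon bearing the furan ring ends beside N7, in `COC(=O)N1C=C(c2ccoc2)N(C)N1C`.

Three questions are now open. How long is each new bond at each transition state? How high is each barrier, counted from the same starting point? And can the calculation separate the two paths at all?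

Take path 1, whose reacting atoms form a ring of five atoms at the transition state. N4-C9 at the transition state of path 1, 2.31 Å, is longer than N7-C5, 2.04 Å. Now path 2, which also has a ring of five reacting atoms at its saddle point, with the carbons paired the other way. In the optimised structure, N7-C9 at the transition state of path 2, 2.27 Å, is longer than N4-C5, 2.07 Å.

How far have these bonds come on each path? For that we need a measure: by bond order is meant the Wiberg bond order in the IAO basis, at B3LYP-D3(BJ)/def2-SVP. Put side by side on that measure, the two paths are about the same in the mean share of their change in bond order that the two forming bonds have made and the synchronicity, all at the transition state. As for the position of the saddle points along the paths, the transition state is early in both paths.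

Next comes the height of those saddle points, and for that we must agree on how energies are stated: barriers are counted from the separated molecules; unless something else is named they are given in electronic energy, in the gas phase, at ωB97M-V/def2-TZVP//B3LYP-D3(BJ)/def2-SVP. Set the two paths next to each other: the barrier in electronic energy above the separated molecules at ωB97M-V/def2-TZVP//B3LYP-D3(BJ)/def2-SVP in the gas phase on path 2, 11.5 kcal/mol, and that on path 1, 11.1 kcal/mol, are about the same. What is the gap between them? The barrier in electronic energy above the separated molecules at ωB97M-V/def2-TZVP//B3LYP-D3(BJ)/def2-SVP in the gas phase of path 1 and that of path 2 lie 0.4 kcal/mol apart, which counts as about the same. Can a verdict be given from this? Path 1 and path 2 lie too close to name a winner.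

What about the other end of each path, the two closed rings? The reaction energy in electronic energy between the separate, relaxed molecules of the two sides at ωB97M-V/def2-TZVP//B3LYP-D3(BJ)/def2-SVP in the gas phase on path 2, -64.5 kcal/mol, is lower than that on path 1, -61.6 kcal/mol. A reaction energy describes where a path ends, and a barrier describes its saddle point, so these are two separate questions.

One pair of numbers remains. Set it beside the earlier pair and see for yourself what changes with the functional that built the geometries: the barrier in electronic energy above the separated molecules at B3LYP-D3(BJ)/def2-SVP in the gas phase on path 2, 6.2 kcal/mol, and that on path 1, 5.3 kcal/mol, are about the same.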